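A: The forecaster saw the drawn structures, the list of bonds that change, the level and the medium. It saw no energy, no distance and no bond order from the calculation.

B: What do the drawings themselves say?

A: The reactant is `C=[C:1](C)[C:4](N)(N)/[CH:2]=[CH:6]\[CH3:8]`, and the products are `N[C:4](N)=[CH:2][CH:6]=[CH2:8]` and `C=[CH:1]C`. C4 carries both amino groups. H8 leaves the methyl carbon C8 and goes to C1. C4-C1 breaks. The reacting atoms C1, C4, C2, C6, C8 and H8 make up a ring of six atoms.

B: How did the forecaster get from there to a barrier?

A: The forecaster reasoned that C4 would become trigonal and partly electron-deficient as its bond to C1 stretched. It reasoned that the nitrogen lone pairs would stabilise that carbon. The barrier should therefore come out below that of a plain hydrocarbon of the same type, in the forecaster's view.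

B: And the geometry?

A: The forecaster expected the same donation to stretch C4-C1 well at the saddle point. H8 was expected to sit between C8 and C1. The forecaster pictured a transition state near the middle of the path, like neither end.

B: Then the hydrogen. Where does the optimised saddle point put it?

A: On the acceptor side the optimised structure has C1-H8 at 1.45 Å at the transition state. The forecast of 1.45 Å for C1-H8 was exactly right, which counts as a hit.

B: What about the side it is leaving?

A: That bond starts as C8-H8 at 1.10 Å at the reactant end of the path. At the saddle point, C8-H8 at the transition state, 1.31 Å, is shorter than C1-H8, 1.45 Å.

B: Now the carbon-carbon bond that is given up.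

A: It begins as C4-C1 at 1.55 Å at the reactant end of the path, and the saddle point shows C4-C1 at 2.30 Å at the transition state. On this distance, the forecast of 2.12 Å for C4-C1 was 0.18 Å too short.

B: Distances are one gauge. How far have the bonds come in bond order?

A: A word on definitions: bond orders are Wiberg bond orders in the IAO basis and charges are IAO charges, at B3LYP-D3(BJ)/def2-SVP. For the hydrogen, C1-H8 stands at 41% of its change in bond order at the transition state and C8-H8 stands at 44% of its change in bond order. For the carbon-carbon bond, C4-C1 stands at 67% of its change in bond order. Over the set, the three forming and breaking bonds have made 51% of their change in bond order on average.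

B: Where on the path does that place the saddle point?

A: The blind forecast that the transition state would be central holds: this is a central transition state.

B: That leaves the height. By what convention?

A: For the energies, the level is M06-2X/def2-TZVP//B3LYP-D3(BJ)/def2-SVP in the gas phase and the energies are given in electronic energy, unless something else is named; a barrier is counted from the minimum at the reactant end of the path. The products' end is reached with a 5.1 kcal/mol reaction energy in electronic energy between the minima at the two ends of the path at M06-2X/def2-TZVP//B3LYP-D3(BJ)/def2-SVP in the gas phase.

B: Do the functionals give the same climb?

A: The geometry level itself yields a barrier of 50.2 kcal/mol in electronic energy above the minimum at the reactant end of the path at B3LYP-D3(BJ)/def2-SVP in the gas phase. A second single-point calculation returns a barrier of 60.6 kcal/mol in electronic energy above the minimum at the reactant end of the path at ωB97M-V/def2-TZVP//B3LYP-D3(BJ)/def2-SVP in the gas phase. The reference value is a barrier of 59.1 kcal/mol in electronic energy above the minimum at the reactant end of the path at M06-2X/def2-TZVP//B3LYP-D3(BJ)/def2-SVP in the gas phase.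

B: And set against that?

A: Here the blind forecast of 40.0 kcal/mol for the barrier in electronic energy above the minimum at the reactant end of the path at M06-2X/def2-TZVP//B3LYP-D3(BJ)/def2-SVP in the gas phase was 19.1 kcal/mol too low.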